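`CC(C)(C)[N+:7]([B-:9](Cl)(Cl)[CH2:6][CH:2]=[CH2:5])=[CH2:4]>>CC(C)(C)[N:7]([B:9](Cl)Cl)[CH2:4][CH2:5][CH:2]=[CH2:6]`

`CCC[N+:7]([B-:9](Cl)(Cl)[CH2:6][CH:2]=[CH2:5])=[CH2:4]>>CCC[N:7]([B:9](Cl)Cl)[CH2:4][CH2:5][CH:2]=[CH2:6]`

One class holds both reactions shown: taken from left to right as drawn, either one is a transfer of the allyl group from boron to the imine carbon within the adduct of an allylborane with an imine, over a ring of six, giving an aminoborane.

The tert-butyl member and the propyl member differ in one group, the alkyl group on N7: a tert-butyl group in the tert-butyl member, a propyl group in the propyl member. On the left-hand side of each reaction stands an adduct in which N7 carries a formal positive charge and B9 a formal negative charge. N7 is double-bonded to the methylene carbon C4 and singly bonded to B9, and B9 bears two chlorine atoms and an allyl group attached through C6, with its double bond between C2 and C5. On the right-hand side stands a neutral aminoborane, with no formal charge on N7 or B9 and three bonds at B9. In both members the right-hand side has the new bond C5-C4 and has lost C6-B9. C5-C2 drops to a single bond, C2-C6 rises to a double bond, and N7-C4 drops to a single bond. The chain on N7 now runs through C4, C5 and C2 to C6. On each side the changed group stands on N7, an atom of N7-C4, and next to C4 and B9; C5, C2 and C6 lie further off.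

Reaction energies are ranked with their signs, the more negative being the lower, and not ranked at 1.0 kcal/mol or less apart; gas phase and electronic energy are common to the four reaction energies; either member's reaction energy is a difference between the reactant and the product, each at its lowest located minimum: right-hand side less left-hand side; the structures of reactants and products were optimised once, at B3LYP-D3(BJ)/def2-SVP, and both levels use them.

The tert-butyl member's reaction energy at B3LYP-D3(BJ)/def2-SVP amounts to -17.8 kcal/mol, the propyl member's to -19.9 kcal/mol; the two differ by 2.1 kcal/mol, with the propyl member the lower.

The reaction energies at ωB97M-V/def2-TZVP are -17.4 kcal/mol (the tert-butyl member) and -19.7 kcal/mol (the propyl member); the two differ by 2.3 kcal/mol, with the propyl member the lower.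

The propyl member's reaction energy less the tert-butyl member's equals the energy of an exchange on paper, in which the propyl member's reaction runs forwards and the tert-butyl member's backwards.

Between B3LYP-D3(BJ)/def2-SVP and ωB97M-V/def2-TZVP the shifts in reaction energy are +0.4 kcal/mol for the tert-butyl member, +0.2 kcal/mol for the propyl member; the difference was -2.1 kcal/mol and becomes -2.3 kcal/mol: a change of 0.2 kcal/mol.

From 134 reactions of this class 182 pairs were formed and counted: the median shift of a reaction energy is 0.6 kcal/mol in size, the median change of a difference 0.6 kcal/mol; eight in ten differences change by 1.0 kcal/mol or less; ranking is possible at B3LYP-D3(BJ)/def2-SVP for 102 pairs: at ωB97M-V/def2-TZVP the ranking comes out the same in 89, opposite in none, too close to call in 13; this pair was itself counted for the class.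

For one more pair from the class, carry the difference at B3LYP-D3(BJ)/def2-SVP over unchanged; eight times out of ten the difference at ωB97M-V/def2-TZVP lies within 1.0 kcal/mol of that; of the 102 ranked pairs the ranking survives in 89; for a single reaction energy the median shift, 0.6 kcal/mol, is not above the 0.6 kcal/mol by which a difference changes; the 1.0 kcal/mol reflects how the differences scatter, not how accurate either level is.

This pair's own difference changes by 0.2 kcal/mol between the two settings, within the rule's 1.0 kcal/mol; the propyl member stays the lower member, at B3LYP-D3(BJ)/def2-SVP and at ωB97M-V/def2-TZVP.

How often such an estimate holds was counted on some computed cases of the class; for further cases it may hold less often.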